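In `COc1ccc([C:5]#[N+:6][S-:2])cc1` the terminal sulfur S2 carries a formal negative charge and is bonded to N6, which carries a formal positive charge; N6 is joined by a triple bond to C5, and C5 bears a phenyl ring with a methoxy group in the para position. In `C[C:7]#[C:3]Br` the triple bond runs between C7, which bears a methyl group, and C3, which bears a bromine atom. The reaction as drawn is `COc1ccc([C:5]#[N+:6][S-:2])cc1.C[C:7]#[C:3]Br>>COc1ccc(-[c:5]2[n:6][s:2][c:3](Br)[c:7]2C)cc1`. As drawn, from left to right, this step is a 1,3-dipolar cycloaddition of a nitrile sulfide to an alkyne. Two bonds form, C5-C7 and S2-C3. The ring in the drawn product has five members.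

How high is the barrier to this step? And since one saddle point can be quoted in several ways, what does each way of quoting it give? Energies are given in electronic energy at ωB97M-V/def2-TZVP//B3LYP-D3(BJ)/def2-SVP in the gas phase, unless something else is named, and a barrier is counted from the separated molecules. For this step the calculation finds a barrier of 14.8 kcal/mol in electronic energy above the separated molecules at ωB97M-V/def2-TZVP//B3LYP-D3(BJ)/def2-SVP in the gas phase.

What happens as the kind of energy changes? Next comes a barrier of 15.3 kcal/mol in electronic energy with zero-point energy above the separated molecules at ωB97M-V/def2-TZVP//B3LYP-D3(BJ)/def2-SVP in the gas phase. The enthalpy of activation is the enthalpy of the saddle point minus that of the separated molecules. The step here shows a barrier of 15.1 kcal/mol in enthalpy above the separated molecules at ωB97M-V/def2-TZVP//B3LYP-D3(BJ)/def2-SVP in the gas phase. Free energy opens with a barrier of 26.5 kcal/mol in free energy (harmonic, 1 atm) above the separated molecules at ωB97M-V/def2-TZVP//B3LYP-D3(BJ)/def2-SVP in the gas phase. Treating the low modes after Grimme, the calculation places the step at a barrier of 27.6 kcal/mol in free energy (low modes after Grimme, 1 atm) above the separated molecules at ωB97M-V/def2-TZVP//B3LYP-D3(BJ)/def2-SVP in the gas phase. With the standard state changed, the harmonic treatment yields a barrier of 24.6 kcal/mol in free energy (harmonic, 1 M) above the separated molecules at ωB97M-V/def2-TZVP//B3LYP-D3(BJ)/def2-SVP in the gas phase. The same change under the Grimme treatment yields a barrier of 25.8 kcal/mol in free energy (low modes after Grimme, 1 M) above the separated molecules at ωB97M-V/def2-TZVP//B3LYP-D3(BJ)/def2-SVP in the gas phase.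

The structures now stay as they are, and the method behind the energy changes. What do the other levels return for them? Keeping the structures of the saddle point and of the minima on both sides as B3LYP-D3(BJ)/def2-SVP gave them, the barrier in electronic energy above the separated molecules in the gas phase is 11.0 kcal/mol at B3LYP-D3(BJ)/def2-SVP, 13.0 kcal/mol at B3LYP-D3(BJ)/def2-TZVP, 15.7 kcal/mol at M06-2X/6-31G(d), 11.0 kcal/mol at PBE0-D3(BJ)/def2-SVP and 14.8 kcal/mol at ωB97M-V/def2-TZVP. Three shifts state this comparison directly. Taking them in turn, going from B3LYP-D3(BJ)/def2-SVP to B3LYP-D3(BJ)/def2-TZVP//B3LYP-D3(BJ)/def2-SVP, in electronic energy in the gas phase, raises the barrier, counted from the separated molecules, by 2.0 kcal/mol. Next, going from B3LYP-D3(BJ)/def2-SVP to M06-2X/6-31G(d)//B3LYP-D3(BJ)/def2-SVP, in electronic energy in the gas phase, raises the barrier, counted from the separated molecules, by 4.7 kcal/mol. Finally, going from B3LYP-D3(BJ)/def2-SVP to PBE0-D3(BJ)/def2-SVP//B3LYP-D3(BJ)/def2-SVP, in electronic energy in the gas phase, moves the barrier, counted from the separated molecules, by 0.0 kcal/mol, which counts as about the same.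

Where does the step lead once the saddle point is passed? The step has a -71.8 kcal/mol reaction energy in electronic energy between the minima at the two ends of the path at B3LYP-D3(BJ)/def2-SVP in the gas phase. The path shows a -80.8 kcal/mol reaction energy in electronic energy between the minima at the two ends of the path at ωB97M-V/def2-TZVP//B3LYP-D3(BJ)/def2-SVP in the gas phase.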